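`C/[CH:5]=[CH:8]/[CH:7]=[CH:4]/Cl.FC(F)[CH:6]=[O:1]`

The ring of reacting atoms at the saddle point has six members, C4, C7, C8, C5, O1 and C6, and it belongs to the reaction `C/[CH:5]=[CH:8]/[CH:7]=[CH:4]/Cl.FC(F)[CH:6]=[O:1]>>C[C@@H:5]1[CH:8]=[CH:7][C@H:4](Cl)[C@@H:6](C(F)F)[O:1]1`. As drawn, from left to right, this step is a hetero-Diels-Alder reaction of a diene with a heterodienophile. In the open-chain partner, C4 carries the chlorine atom and C5 carries the methyl group, with C5-C8 and C4-C7 drawn as double bonds and C7-C8 between them. In the other partner, C6 carries the difluoromethyl group and is double-bonded to O1. Two bonds form, C4-C6 and C5-O1. C7-C8 rises to a double bond. C4-C7 drops to a single bond, C8-C5 drops to a single bond, and C6-O1 drops to a single bond. The product as drawn is a six-membered ring with one oxygen atom. The transition state is exo, with difluoromethyl as the reference group.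

The saddle point and the minima on both sides were optimised at B3LYP-D3(BJ)/def2-SVP, and every other level here is a single point on those geometries. How high is the barrier to this step at the level of the optimisation? What does a change of level do to that number? Unless something else is named, an energy here is an electronic energy at B3LYP-D3(BJ)/def2-SVP in the gas phase and a barrier is counted from the separated molecules.

The shifts come first. The first single point changes the basis set alone: in electronic energy in the gas phase, the change from B3LYP-D3(BJ)/def2-SVP to B3LYP-D3(BJ)/6-31G(d)//B3LYP-D3(BJ)/def2-SVP moves the barrier, counted from the separated molecules, by 0.4 kcal/mol: the two values count as about the same. The second stays on that basis set and leaves out the dispersion term: in electronic energy in the gas phase, the change from B3LYP-D3(BJ)/def2-SVP to B3LYP/6-31G(d)//B3LYP-D3(BJ)/def2-SVP raises the barrier, counted from the separated molecules, by 8.3 kcal/mol. At the third single point, with another functional and another basis set, in electronic energy in the gas phase, the change from B3LYP-D3(BJ)/def2-SVP to PBE0-D3(BJ)/def2-TZVP//B3LYP-D3(BJ)/def2-SVP raises the barrier, counted from the separated molecules, by 3.6 kcal/mol. The fourth again brings another functional and another basis set: in electronic energy in the gas phase, the change from B3LYP-D3(BJ)/def2-SVP to ωB97X-D/6-311+G(d,p)//B3LYP-D3(BJ)/def2-SVP raises the barrier, counted from the separated molecules, by 7.6 kcal/mol.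

Now the barriers themselves. The optimised saddle point stands at a barrier of 12.2 kcal/mol above the separated molecules, in electronic energy at B3LYP-D3(BJ)/def2-SVP in the gas phase. The single points, in the order of the shifts, open with a barrier of 11.8 kcal/mol above the separated molecules, in electronic energy at B3LYP-D3(BJ)/6-31G(d)//B3LYP-D3(BJ)/def2-SVP in the gas phase. Then comes a barrier of 20.5 kcal/mol above the separated molecules, in electronic energy at B3LYP/6-31G(d)//B3LYP-D3(BJ)/def2-SVP in the gas phase. The third entry is a barrier of 15.8 kcal/mol above the separated molecules, in electronic energy at PBE0-D3(BJ)/def2-TZVP//B3LYP-D3(BJ)/def2-SVP in the gas phase. The fourth is a barrier of 19.8 kcal/mol above the separated molecules, in electronic energy at ωB97X-D/6-311+G(d,p)//B3LYP-D3(BJ)/def2-SVP in the gas phase.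

How does the product stand against the two reactants? The optimised structures give a reaction energy of -32.3 kcal/mol between the separate, relaxed molecules of the two sides, in electronic energy at B3LYP-D3(BJ)/def2-SVP in the gas phase. The single points, in the same order, begin with a reaction energy of -32.6 kcal/mol between the separate, relaxed molecules of the two sides, in electronic energy at B3LYP-D3(BJ)/6-31G(d)//B3LYP-D3(BJ)/def2-SVP in the gas phase. Then comes a reaction energy of -24.5 kcal/mol between the separate, relaxed molecules of the two sides, in electronic energy at B3LYP/6-31G(d)//B3LYP-D3(BJ)/def2-SVP in the gas phase. The third entry is a reaction energy of -32.9 kcal/mol between the separate, relaxed molecules of the two sides, in electronic energy at PBE0-D3(BJ)/def2-TZVP//B3LYP-D3(BJ)/def2-SVP in the gas phase. The fourth is a reaction energy of -31.4 kcal/mol between the separate, relaxed molecules of the two sides, in electronic energy at ωB97X-D/6-311+G(d,p)//B3LYP-D3(BJ)/def2-SVP in the gas phase.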